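How high is the barrier when one aromatic ring swings past its neighbour? Turn to the drawings, and you can begin your estimate with a pencil. In each the step is the passage of two linked aromatic rings through one plane. Your task is to read the atoms beside each axis, and then the groups those atoms carry. The neural network potential OrbMol v2 provided both geometries and energies.

Start with compound P: `[c:8]1([cH:2]ccc2[c:4]1cn[nH]2)-[n:1]1[c:5]([CH:3]2CC2)c(C(=O)N/C(=N/[H])N)c[n:7]1`. Here N1-C8 joins a pyrazole ring to an indazole, and the pyrazole also carries a cyclopropyl ring and an acylguanidine chain. Of the four atoms beside the axis of compound P, C5 bears a branched alkyl carbon, N7 is bare, C4 belongs to a fused ring and C2 bears a hydrogen. Going through the plane brings C5 of compound P past C2 and N7 past C4.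

Now take compound Q: `N(/[H])=C(/NC(=O)c1c[n:9][n:10](-[c:15]2[c:11]3ccccc3cc[cH:12]2)[c:14]1[CH:16]1CC1)N`. Here N10-C15 joins a pyrazole ring to a naphthalene, and the pyrazole again carries a cyclopropyl ring and an acylguanidine chain. Around N10-C15 of compound Q, C14 bears a branched alkyl carbon, N9 is bare, C11 belongs to a fused ring and C12 bears a hydrogen. At the saddle point C14 of compound Q faces C12 and N9 faces C11.

The third drawing is compound R: `C1CNCC[CH:25]1[c:22]1[c:17](-[c:18]2[cH:20]ccc3cccc[c:23]23)[c:21](no1)[OH:24]`. Here C17-C18 joins an isoxazole ring to a naphthalene, and a piperidine ring hangs on the isoxazole. Around C17-C18 of compound R, C22 bears a branched alkyl carbon, C21 bears a hydroxy group, C20 bears a hydrogen and C23 belongs to a fused ring. In the flat form of compound R C21 lines up with C20, and C22 with C23.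

How do the barriers rank? Write down your own order before you read on, and compare the pairs of atoms that meet on each edge.

The scale is gas-phase electronic energy, from the starting minimum. The computation gives a 3.3 kcal/mol barrier for compound P and a barrier of 12.9 kcal/mol for compound Q. Last comes a climb of 18.2 kcal/mol to the saddle point for compound R. One starting conformer of each molecule was followed. Counted from the start, the final form of compound P is 1.3 kcal/mol higher. The end of compound Q lies at 0.1 kcal/mol against the start, which counts as level. The end of compound R lies at 0.7 kcal/mol against the start, which counts as level. The barriers rise in the order compound P, compound Q, compound R.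

What happens to the geometry on the way over? The angle between the two ring planes of compound P is about 45° at the start, 6° at the saddle point and about 50° at the end. At the transition state, where C5 of compound P meets C2, H3···H2 is down to 2.18 Å. The angle between the two ring planes of compound Q is about 65° at the start, 5° in the transition structure and about 70° at the end. On the edge where C14 of compound Q faces C12, the closest contact at the transition state is C16···H12 at 2.17 Å. The angle between the two ring planes of compound R reads 7° at the saddle point, against about 65° at the start and about 60° at the end. Where C21 of compound R passes C20, the nearest approach is O24···H20 at 1.96 Å. C22-C25 of compound R turns as well on the way. Each molecule has one computed transition state here, and more may exist. Hold on to that when you set your drawings side by side. These are different molecules, so a gap in barrier need not come from the axis alone. Look again at the ring systems and side groups before you credit any single atom. The potential stands in for ωB97M-V in def2-TZVPD.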